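`O=c1o[cH:1][cH:5][cH:2][cH:6]1.C1CC1[CH:8]=[CH2:3]>>O=C1O[C@@H:1]2[CH:5]=[CH:2][C@H:6]1[C@@H:8](C1CC1)[CH2:3]2`

`O=c1o[cH:1][cH:5][cH:2][cH:6]1.NC(=O)[CH:8]=[CH2:3]>>NC(=O)[C@@H:8]1[C@H:6]2C(=O)O[C@H:1]([CH:5]=[CH:2]2)[CH2:3]1`

As drawn, from left to right, either reaction is a Diels-Alder reaction of a 2-pyrone with an alkene.

The cyclopropyl member and the carbamoyl member differ in one group, the substituent on C8 of the alkene. In the cyclopropyl member this is a cyclopropyl ring, bound through one of its three carbons; in the carbamoyl member it is a carbamoyl group, bound through its carbonyl carbon, which also bears the carbonyl oxygen and an amino group. The pyrone is the same in both, an unsaturated cyclic lactone. Its diene runs from C1, bound to the ring oxygen, through C5 and C2 to C6, bound to the carbonyl carbon. In each alkene, C8 is joined by a double bond to C3, a methylene end. Two bonds form, C6-C8 and C1-C3, and no bond breaks as drawn. C5-C1, C6-C2 and C8-C3 each drop to a single bond, and C2-C5 rises to a double bond. The changed group thus stands directly on C8, an atom of the new bond C6-C8. Each product is a bridged bicyclic lactone with C1 and C6 as bridgeheads, linked through the lactone unit, through C5 and C2, and through C3 and C8, which carries the group.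

No lower barrier is named where the two lie within 1.0 kcal/mol; each structure is the one optimised at B3LYP-D3(BJ)/def2-SVP, whatever the level of its energy; the barriers are given in electronic energy, in the gas phase; both members' barriers are counted from the separated molecules.

For the cyclopropyl member the barrier at M06-2X/def2-TZVP is 20.1 kcal/mol, for the carbamoyl member it is 14.9 kcal/mol; between the two lies a gap of 5.2 kcal/mol, the carbamoyl member being the lower.

At ωB97M-V/def2-TZVP, the cyclopropyl member has a barrier of 20.4 kcal/mol and the carbamoyl member one of 15.5 kcal/mol; the gap is 4.9 kcal/mol, and the lower barrier is the carbamoyl member's.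

The cyclopropyl member's barrier moves by +0.3 kcal/mol from M06-2X/def2-TZVP to ωB97M-V/def2-TZVP, the carbamoyl member's by +0.6 kcal/mol; the gap, the carbamoyl member's barrier less the cyclopropyl member's, goes from -5.2 kcal/mol to -4.9 kcal/mol: a move of 0.3 kcal/mol.

Among 178 counted pairs that 125 reactions of the class form, a single barrier moves by a median of 0.3 kcal/mol, the gap of a pair by a median of 0.2 kcal/mol, signs left aside; eight of ten gaps stay within 0.4 kcal/mol; where the gap is called at M06-2X/def2-TZVP, in 123 pairs, the order holds at ωB97M-V/def2-TZVP in 121, turns in none and is too close to call in 2; this pair is among those counted.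

Where a further pair of the class comes in, the gap at M06-2X/def2-TZVP carries over to ωB97M-V/def2-TZVP as it is, within 0.4 kcal/mol in eight cases of ten; a barrier by itself moves by 0.3 kcal/mol in the median, more than a gap (0.2 kcal/mol) but less than twice as far; how true either level is lies outside these numbers.

For this pair the gap's move is 0.3 kcal/mol: within the 0.4 kcal/mol that covers eight cases of ten; and the order stands: the lower barrier is the carbamoyl member's at M06-2X/def2-TZVP and at ωB97M-V/def2-TZVP.

How often such an estimate holds was counted on some computed cases of the class; for further cases it may hold less often.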